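The forecaster could see the drawing of the step and nothing of its energy: which atoms sit where and which bonds must change, with no distance and no barrier attached. The step as drawn is `C[c:8]1[n:2][n:7][cH:6][n:1][n:4]1.COB(OC)[C:9]#[CH:10]>>COB(OC)[C:9]1=[CH:10][C@:8]2(C)[N:2]=[N:7][C@H:6]1[N:1]=[N:4]2`.

The step drawn here, read from left to right, is a Diels-Alder reaction of an azine with an alkyne.

Partner A is `C[c:8]1[n:2][n:7][cH:6][n:1][n:4]1`, which bears N1, N2, N4, C6, N7 and C8, and partner B is `[CH:10]#[C:9]B(OC)OC`, which bears C9 and C10.

What can be read off the drawing alone? Partner A is a ring of six atoms, four of them nitrogen. C8 carries the methyl group, and C6 carries a hydrogen. In partner B, C9 carries the boron with its two methoxy groups, and C10 is the terminal carbon with its hydrogen. Two bonds form: C8-C10 and C6-C9. On the right of the arrow, C10-C9 is drawn as a double bond, and N2-N7 and N4-N1 are drawn as double bonds too. C8 and C6 end up as the two bridgeheads of the product.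

What could be argued from that much? The forecaster reasoned that C6 should be easier to reach than C8 and poorer in electrons. It argued that the methyl group on C8 would donate electron density. The forecaster thought that the boron on C9 would withdraw density only in part, and that C9 should be the better match for C6. The forecaster expected C6-C9 to run ahead at the transition state, and it expected C8-C10 to stay the longer bond. On the height of the climb, the forecaster judged that this pair would be no exceptionally matched one. It reasoned that the stabilisation of the ring would have to be disrupted, and that both points should weigh on the barrier. On the place of the transition state, the forecaster pictured forming bonds beyond van der Waals contact and a ring still unlike the product. The forecaster concluded that the transition state should be central.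

Each of those claims needs its own test, and the test for all of them is a structure. Is there one saddle point between the two ends at all? The calculation locates one with a single imaginary frequency of 475i cm-1, and along the path the bonds change in one stage.

How far apart, then, are the carbons that must join? The calculation sets a C8-C10 distance of 1.49 Å at the product end of the path beside a C8-C10 distance of 2.08 Å at the transition state. The forecast of 2.45 Å for C8-C10 was 0.37 Å too long.

The bond on the other side of the ring needs the same check, and here the optimised structures offer a C6-C9 distance of 1.50 Å at the product end of the path beside a C6-C9 distance of 2.23 Å at the transition state. The forecast of 2.15 Å for C6-C9 was 0.08 Å too short, which counts as a hit. The forecast that C6-C9 would run ahead and C8-C10 would stay longer does not hold: C8-C10 is the shorter of the two at the transition state.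

Geometry alone leaves the cost of the passage open, and an energy means nothing until its terms are named: what follows is enthalpy at B3LYP-D3(BJ)/def2-TZVP on geometries from B3LYP-D3(BJ)/def2-SVP in the gas phase, with each barrier counted from the complex of the two partners, wherever nothing else is named. What does it take to bring the two molecules into that shape, and what comes back from their contact? The 20.8 kcal/mol of electronic energy to distort partner A, the 8.8 kcal/mol of electronic energy to distort partner B and the electronic interaction energy of -18.5 kcal/mol between them add up to the barrier of 11.1 kcal/mol in electronic energy above the separated molecules at B3LYP-D3(BJ)/def2-SVP in the gas phase.

Which frontier orbitals face each other across the narrower gap? The gap from the HOMO of partner A to the LUMO of partner B at B3LYP-D3(BJ)/def2-SVP, 6.1 eV, is larger than the gap from the HOMO of partner B to the LUMO of partner A at B3LYP-D3(BJ)/def2-SVP, 4.7 eV.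

The number that all of this leads to is the climb from the complex, and the computed path has a 20.4 kcal/mol barrier at B3LYP-D3(BJ)/def2-TZVP//B3LYP-D3(BJ)/def2-SVP in the gas phase, in enthalpy, above the complex of the two partners. The blind forecast of 18.0 kcal/mol for the barrier in enthalpy above the complex of the two partners at B3LYP-D3(BJ)/def2-TZVP//B3LYP-D3(BJ)/def2-SVP in the gas phase was 2.4 kcal/mol too low.

Where does the path come to rest? Its far end lies at a -23.4 kcal/mol reaction energy at B3LYP-D3(BJ)/def2-TZVP//B3LYP-D3(BJ)/def2-SVP in the gas phase, in enthalpy, between the minima at the two ends of the path.

One question remains, and distances alone cannot settle it: what does the saddle point look like in terms of bonding? First the measure has to be fixed: the bond orders are of Wiberg's kind, in the IAO basis and the charges are IAO charges, at B3LYP-D3(BJ)/def2-SVP. The two new links stand at a C8-C10 bond order of 0.38 at the transition state and a C6-C9 bond order of 0.30. Within the ring the calculation has a C8-N4 bond order of 1.20, a C8-N2 bond order of 1.21 and an N1-C6 bond order of 1.26. The two nitrogen pairs show an N4-N1 bond order of 1.61 and an N2-N7 bond order of 1.59. How much of the whole change does that represent? C8-C10 has made 36% of its change in bond order, and C6-C9 has made 29% of its change in bond order. The two forming bonds have made 33% of their change in bond order on average. On the place of the saddle point along the path, the blind forecast that the transition state would be central does not hold: the transition state is early.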